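Which bonds have to change in `N#Cc1ccc([C:9]2([C:2](=[O:4])[N-:1][Br:5])CCC2)cc1>>N#Cc1ccc([C:9]2([N:1]=[C:2]=[O:4])CCC2)cc1.[Br-:5]`? C9-N1 forms, C9-C2 breaks and N1-Br5 breaks. As drawn, from left to right, this step is a Hofmann rearrangement of an N-haloamide anion to an isocyanate and a halide ion. What, then, is attached where? The anion holds a four-membered carbon ring and a benzene ring that carries a cyano group. C9 is a member of the small ring, bears the benzene ring and is joined to C2. C2 carries O4 and N1, and N1, which has the formal negative charge, carries Br5. So C9 has to exchange one neighbour, C2, for another, N1, and these two atoms are already bonded to each other.

Three things stay open. Does the path stop at an intermediate between its two ends? What does the saddle point look like? What does the climb cost?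

On the first question, along the path the bonds change in one stage. The calculation locates a saddle point with a single imaginary frequency of 432i cm-1 and lengths of 2.21 Å for C9-N1 and 1.83 Å for C9-C2 and 2.51 Å for N1-Br5 at the transition state. Those lengths need a reference. The two breaking bonds begin as C9-C2 measuring 1.57 Å at the reactant end of the path and N1-Br5 measuring 1.96 Å, while the new bond ends as C9-N1 measuring 1.45 Å at the product end of the path.

A common scale is needed to compare the three bonds: bond orders are Wiberg bond orders in the IAO basis and charges are IAO charges, at B3LYP-D3(BJ)/ma-def2-SVP (with p functions on hydrogen). C9-N1 stands at 21% of its change in bond order at the transition state, C9-C2 stands at 45% of its change in bond order, and N1-Br5 stands at 62% of its change in bond order. What does this mean for the sequence? Along the path C9-C2 changes before C9-N1, and along the path C9-N1 lags behind N1-Br5. Where does the saddle point lie between the two ends? On average the three forming and breaking bonds stand at 42% of their change in bond order at the transition state, and the saddle point is central.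

The drawing also has C2-N1 rise to a double bond in the product. How far has that bond got? The saddle point has C2-N1 with a bond order of 1.79 at the transition state.

Which atom takes up the electrons of the breaking N1-Br5 bond? Br5 starts as Br5 with a charge of -0.10 e at the reactant end of the path and stands as Br5 with a charge of -0.66 e at the transition state. N1 starts as N1 with a charge of -0.57 e at the reactant end of the path and stands as N1 with a charge of -0.38 e at the transition state.

How high is the climb? Here, unless something else is named, an energy here is an electronic energy at ωB97M-V/def2-TZVP on geometries from B3LYP-D3(BJ)/ma-def2-SVP (with p functions on hydrogen) in a conductor-like polarizable continuum model of water and a barrier is counted from the minimum at the reactant end of the path; the geometries were optimised in that medium too. The calculation gives a barrier of 19.9 kcal/mol at ωB97M-V/def2-TZVP//B3LYP-D3(BJ)/ma-def2-SVP (with p functions on hydrogen) in a conductor-like polarizable continuum model of water, in electronic energy, above the minimum at the reactant end of the path. And where does the step end? It closes with a -39.0 kcal/mol reaction energy at ωB97M-V/def2-TZVP//B3LYP-D3(BJ)/ma-def2-SVP (with p functions on hydrogen) in a conductor-like polarizable continuum model of water, in electronic energy, between the minima at the two ends of the path.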